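`[OH+]=C([C:7](F)=[CH2:5])/[CH:1]=[CH:9]/Cl`

Which bonds among C5, C7, C1 and C9 have to be made and broken in `[OH+]=C([C:7](F)=[CH2:5])/[CH:1]=[CH:9]/Cl>>OC1=[CH:1][C@H:9](Cl)[CH2:5][C+:7]1F`?

The step drawn here, read from left to right, is a Nazarov cyclisation.

What has to be made? C5-C9 forms, and it is the one new bond between atoms that stand apart in the reactant. C5-C7 drops to a single bond. C1-C9 drops to a single bond. The list of changes holds no bond that breaks outright: every atom of the reactant stays attached to its neighbours.

What is the reactant? It is a cation built on an open chain of five carbons, running C5, C7, the central carbon, C1, C9. The central carbon is double-bonded to an oxygen that bears one hydrogen and the formal positive charge, a protonated carbonyl group. It links two carbon-carbon double bonds, one on each side.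

What sits at the reacting atoms? C5 is a methylene end with two hydrogens. C7 bears fluorine. C1 bears one hydrogen. C9 bears one hydrogen and chlorine, and as drawn the chlorine stands trans to the central carbon across the double bond of C1 and C9.

What is new in the product? The chain has closed to a five-membered carbon ring. C9 is now a stereocentre bearing chlorine. C7 bears fluorine and the formal positive charge. The oxygen is a hydroxyl group, and its carbon is double-bonded to C1.

Both barriers are electronic energies in the gas phase, counted from the reactant at its lowest located minimum, on geometries from B3LYP-D3(BJ)/def2-SVP.

This step's barrier reads 24.1 kcal/mol at B3LYP-D3(BJ)/def2-SVP and 23.4 kcal/mol at B3LYP-D3(BJ)/def2-TZVP, a move by -0.7 kcal/mol.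

Over 130 steps of the class, computed alike, that change has a median of -0.4 kcal/mol; its middle eight tenths run from -1.5 kcal/mol to +0.2 kcal/mol: this step lies inside that span.

Between B3LYP-D3(BJ)/def2-SVP and B3LYP-D3(BJ)/def2-TZVP the class's median move is small, -0.4 kcal/mol: on a next step of this class computed alike it is the allowance that counts: 1.1 kcal/mol around the barrier at B3LYP-D3(BJ)/def2-SVP with the median added, as in eight of ten or more of these steps.

This step's own sum, 23.7 kcal/mol, misses its barrier at B3LYP-D3(BJ)/def2-TZVP by 0.3 kcal/mol: within the allowance; with nothing added the two barriers lie 0.7 kcal/mol apart; this step is one of the 130 steps counted.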